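`COC(=O)[N-:8][N+:3](C)=[CH2:2].C[CH:5]=[CH2:4]`

Which bonds change in this step, what do two kinds of calculation give for its barrier, and what allowance belongs to a next step of its class? The ester group sits on N8 and a methyl group on N3 in the step `COC(=O)[N-:8][N+:3](C)=[CH2:2].C[CH:5]=[CH2:4]>>COC(=O)[N:8]1[N:3](C)[CH2:2][C@@H:5](C)[CH2:4]1`. As drawn, from left to right, this step is a 1,3-dipolar cycloaddition of an azomethine imine to an alkene.

The azomethine imine `[CH2:2]=[N+:3](C)[N-:8]C(=O)OC` has a chain of three atoms, C2, N3 and N8. C2 is a methylene end, double-bonded to N3. N3 carries the formal positive charge and is joined by a single bond to N8, which carries the formal negative charge. The carbonyl carbon of the ester group is bonded directly to N8, and it also bears the methoxy oxygen. The alkene `[CH2:4]=[CH:5]C` is propene: its double bond joins C4, a methylene end, to C5, which carries one hydrogen and the methyl group. C2 and N8 are the two ends of the chain, and C4 and C5 are the two ends of the double bond.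

Two bonds form. C2-C5 forms between the methylene end of the azomethine imine and the methyl-bearing carbon of the alkene. N8-C4 forms between the nitrogen with the ester group and the methylene end of the alkene. C2-N3 drops to a single bond, and C5-C4 drops to a single bond. The product `COC(=O)[N:8]1[CH2:4][C@H:5](C)[CH2:2][N:3]1C` has a new five-membered ring of N8, N3, C2, C5 and C4. Both formal charges are gone, and C5 is now a stereocentre in that ring, bearing the methyl group and one hydrogen.

Both barriers are electronic energies in the gas phase, counted from the separated molecules, on geometries from B3LYP-D3(BJ)/def2-SVP. This step's barrier reads 8.5 kcal/mol at M06-2X/def2-TZVP and 7.8 kcal/mol at ωB97M-V/def2-TZVP, a move by -0.7 kcal/mol. That move has a median of -0.2 kcal/mol in its class (95 steps computed alike) and runs from -0.7 kcal/mol to +0.1 kcal/mol in eight of ten: this step lies at the lower edge of that span. Between M06-2X/def2-TZVP and ωB97M-V/def2-TZVP the class's median move is small, -0.2 kcal/mol: on a next step of this class computed alike it is the allowance that counts: 0.5 kcal/mol around the barrier at M06-2X/def2-TZVP with the median added, as in eight of ten or more of these steps. Tried on this step: 8.3 kcal/mol expected, 7.8 kcal/mol found at ωB97M-V/def2-TZVP: off by 0.5 kcal/mol, inside the allowance.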